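Notes to self on this bridged ring. Groups around the reacting atoms come first, in the step as drawn: `CO[C@@]1(C)C[C@@H:3]2[CH:7]=[N:9][C@H:4]1[N:8]=[N:6]2>>CO[C@@]1(C)C[CH:3]=[CH:7][N:9]=[CH:4]1.[N:6]#[N:8]`. On the left, C3 and C4 are bridgeheads, and each carries one hydrogen. C3 has C7, N6 and a methylene carbon as neighbours. C4 has N9, N8 and a quaternary carbon as neighbours, and that quaternary carbon holds the methoxy group and the methyl group. Three bridges of two atoms each join C3 to C4: C7 and N9 with a double bond between them, N6 and N8 with a double bond between them, and the methylene carbon with the quaternary carbon.

Now what has to change. C3-N6 breaks and N8-C4 breaks. C3-C7 rises to a double bond, C4-N9 rises to a double bond, and N9-C7 drops to a single bond. N6 and N8 leave as a separate molecule with a triple bond between them. The right side keeps one six-membered ring with one nitrogen in it, and the methoxy group and the methyl group stay on their carbon.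

As drawn, from left to right, this step is a retro-Diels-Alder loss of dinitrogen from the bicyclic adduct of an azine and an alkene.

How high is the saddle point between these two sides, and how far does that number differ from level to level? What happens to the reaction energy across the same levels? The saddle point and the minima on both sides were optimised at B3LYP-D3(BJ)/def2-SVP, and every other level here is a single point on those geometries.

For the energies, unless something else is named, an energy here is an electronic energy at B3LYP-D3(BJ)/def2-SVP in the gas phase, and a barrier is counted from the reactant at its lowest located minimum.

Shifts come first, each counted from the level of the optimisation. Start with a change of basis set alone. In electronic energy in the gas phase, the change from B3LYP-D3(BJ)/def2-SVP to B3LYP-D3(BJ)/6-31G(d)//B3LYP-D3(BJ)/def2-SVP moves the barrier, counted from the reactant at its lowest located minimum, by 0.3 kcal/mol, which counts as about the same. Next comes a change of functional on that same basis set. In electronic energy in the gas phase, the change from B3LYP-D3(BJ)/def2-SVP to M06-2X/6-31G(d)//B3LYP-D3(BJ)/def2-SVP raises the barrier, counted from the reactant at its lowest located minimum, by 2.8 kcal/mol. Then a change of both functional and basis set. In electronic energy in the gas phase, the change from B3LYP-D3(BJ)/def2-SVP to ωB97M-V/def2-TZVP//B3LYP-D3(BJ)/def2-SVP raises the barrier, counted from the reactant at its lowest located minimum, by 3.2 kcal/mol.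

Now the barriers themselves, in the same order. For the level of the optimisation, the step has a barrier of 7.6 kcal/mol in electronic energy above the reactant at its lowest located minimum at B3LYP-D3(BJ)/def2-SVP in the gas phase. With the change of basis set alone, the step has a barrier of 7.3 kcal/mol in electronic energy above the reactant at its lowest located minimum at B3LYP-D3(BJ)/6-31G(d)//B3LYP-D3(BJ)/def2-SVP in the gas phase. With the change of functional on that basis set, the calculation finds a barrier of 10.4 kcal/mol in electronic energy above the reactant at its lowest located minimum at M06-2X/6-31G(d)//B3LYP-D3(BJ)/def2-SVP in the gas phase. The change of both comes to a barrier of 10.8 kcal/mol in electronic energy above the reactant at its lowest located minimum at ωB97M-V/def2-TZVP//B3LYP-D3(BJ)/def2-SVP in the gas phase.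

Now the reaction energies, again in that order. The level of the optimisation has a -30.6 kcal/mol reaction energy in electronic energy between the separate, relaxed molecules of the two sides at B3LYP-D3(BJ)/def2-SVP in the gas phase. The change of basis set alone brings a -29.1 kcal/mol reaction energy in electronic energy between the separate, relaxed molecules of the two sides at B3LYP-D3(BJ)/6-31G(d)//B3LYP-D3(BJ)/def2-SVP in the gas phase. The change of functional on that basis set brings a -29.5 kcal/mol reaction energy in electronic energy between the separate, relaxed molecules of the two sides at M06-2X/6-31G(d)//B3LYP-D3(BJ)/def2-SVP in the gas phase. And the change of both brings a -34.0 kcal/mol reaction energy in electronic energy between the separate, relaxed molecules of the two sides at ωB97M-V/def2-TZVP//B3LYP-D3(BJ)/def2-SVP in the gas phase.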